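In `CCC(=O)/[CH:9]=[CH:7]/[CH2:1][B:6]1OCCO1>>CCC(=O)[C@@H:9]([CH:7]=[CH2:1])[B:6]1OCCO1`, is B6-C9 the bond that has to be made and B6-C1 the bond that has to be broken?

The step drawn here, read from left to right, is a 1,3-borotropic shift of an allylboron compound.

You have read both of those correctly, and two further bonds change in the same step. Both sides hold the same atoms, one molecule on each side. Take the left-hand structure from one end of the chain. An ethyl group stands on a carbonyl carbon, and that carbon with its oxygen makes a ketone. The ketone carbon is joined to C9. C9 carries one hydrogen and is double-bonded to C7, which also carries one hydrogen. The double bond is drawn trans: the ketone carbon on C9 and C1 on C7 stand on opposite sides of it. C1 is a methylene carbon, with two hydrogens, a single bond to C7 and a single bond to B6. B6 is the boron atom, and it belongs to a five-membered ring: B6, an oxygen, two methylene carbons, a second oxygen, and back to B6. Three bonds hold B6, two to the ring oxygens and one to C1.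

Now go through the reacting atoms one bond at a time. B6-C1 breaks and B6-C9 forms. C1-C7 rises to a double bond. C7-C9 drops to a single bond. Every atom of the boron ring except B6 keeps its bonds from left to right, and so do the ketone and its ethyl group.

What is new on the right is a vinyl group, with C1 as its methylene end, and a stereocentre at C9, which bears a hydrogen, the ketone carbon, B6 and C7.

B3LYP-D3(BJ)/def2-SVP for energies, geometries and harmonic frequencies alike, an ideal gas at 298.15 K and 1 atm; in this class one molecule passes through the saddle point, and barriers count from the reactant at its lowest located minimum.

Added here are the changes in zero-point energy and thermal enthalpy and the entropy term, which is minus the temperature times the change in entropy.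

The barrier goes from 39.1 kcal/mol in electronic energy to 42.0 kcal/mol in free energy: by +2.9 kcal/mol.

By itself the entropy term is +4.2 kcal/mol: on one molecule's way to the saddle point, translation and nearly all rotation stay as they were.

Over 131 counted reactions of the class: a median of +2.8 kcal/mol, +1.4 kcal/mol to +4.1 kcal/mol for four in five; here it lies inside that range.

Among these reactions a correction of +2.8 kcal/mol brought the electronic barrier to the one in free energy, within a margin of 1.4 kcal/mol, in at least four cases in five.

This reaction's own sum, 41.9 kcal/mol, misses the computed 42.0 kcal/mol by 0.1 kcal/mol: inside the margin.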